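Let us look at the groups on the reacting atoms in what we have on the board, `[CH2:3]=[CH:4][O-:9].C[C:10]1=[CH:6]CCC[C:7]1=[O:8]>>C[C:10]1=[C:7]([O-:8])CCC[C@H:6]1[CH2:3][CH:4]=[O:9]`. C3 is a methylene end, joined by a double bond to C4, and C4 bears one hydrogen and the negatively charged O9. The partner holds one six-membered ring. In that ring C6 bears one hydrogen and is double-bonded to C10, C10 bears a methyl group, and its neighbour C7 carries the carbonyl oxygen O8. Reading across the arrow, C3-C6 forms, C3-C4 drops to a single bond, C4-O9 rises to a double bond, C6-C10 drops to a single bond, C10-C7 rises to a double bond, and C7-O8 drops to a single bond, with the negative charge drawn on O8.

The step drawn here, read from left to right, is a Michael addition of an enolate or phenolate through carbon.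

What should we make of this before any calculation? The forecaster reasoned that the small enolate would be a strong carbon nucleophile with a high-lying filled orbital. It reasoned that such a nucleophile would push the barrier down. The forecaster assumed that C6, with its one hydrogen, would be easy to approach. The forecaster thought that the methyl group on C10 would make C6 a little less electrophilic. It reasoned that a neutral partner would spare the anion any repulsion.

For the energy of the whole step, the forecaster argued that trading pi bonding for a new carbon-carbon single bond would release energy. It mistakenly thought that the charge would sit better on the tetrasubstituted ketone enolate than on the aldehyde enolate, which in solution is in fact the less basic, better stabilised anion. The forecaster judged that lost conjugation in the ring would offset some of this. It expected the addition to run downhill on balance.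

So how high is the climb? We fix our terms: unless something else is named, an energy here is an electronic energy at ωB97M-V/def2-TZVP on geometries from B3LYP-D3(BJ)/ma-def2-SVP (with p functions on hydrogen) in a conductor-like polarizable continuum model of dimethyl sulfoxide, and a barrier is counted from the separated molecules; the geometries were optimised in that medium too. For this saddle point the calculation finds a barrier in electronic energy above the separated molecules at ωB97M-V/def2-TZVP//B3LYP-D3(BJ)/ma-def2-SVP (with p functions on hydrogen) in a conductor-like polarizable continuum model of dimethyl sulfoxide that comes to 11.8 kcal/mol. The blind forecast of 10.0 kcal/mol for the barrier in electronic energy above the separated molecules at ωB97M-V/def2-TZVP//B3LYP-D3(BJ)/ma-def2-SVP (with p functions on hydrogen) in a conductor-like polarizable continuum model of dimethyl sulfoxide was 1.8 kcal/mol too low, which counts as a hit.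

Now we keep the same saddle point and walk through the kinds of energy. Next on the board stands a barrier in electronic energy with zero-point energy above the separated molecules at ωB97M-V/def2-TZVP//B3LYP-D3(BJ)/ma-def2-SVP (with p functions on hydrogen) in a conductor-like polarizable continuum model of dimethyl sulfoxide that comes to 13.2 kcal/mol. Then we write a barrier in enthalpy above the separated molecules at ωB97M-V/def2-TZVP//B3LYP-D3(BJ)/ma-def2-SVP (with p functions on hydrogen) in a conductor-like polarizable continuum model of dimethyl sulfoxide that comes to 12.8 kcal/mol.

The free energy of activation is the difference in Gibbs free energy between the saddle point and the separated molecules, the quantity that enters a rate through transition state theory. Here we arrive at a barrier in free energy (harmonic, 1 atm) above the separated molecules at ωB97M-V/def2-TZVP//B3LYP-D3(BJ)/ma-def2-SVP (with p functions on hydrogen) in a conductor-like polarizable continuum model of dimethyl sulfoxide that comes to 24.5 kcal/mol. Treating the low modes differently gives a barrier in free energy (low modes after Grimme, 1 atm) above the separated molecules at ωB97M-V/def2-TZVP//B3LYP-D3(BJ)/ma-def2-SVP (with p functions on hydrogen) in a conductor-like polarizable continuum model of dimethyl sulfoxide that comes to 25.2 kcal/mol. The standard state is the remaining switch, and the harmonic treatment ends at a barrier in free energy (harmonic, 1 M) above the separated molecules at ωB97M-V/def2-TZVP//B3LYP-D3(BJ)/ma-def2-SVP (with p functions on hydrogen) in a conductor-like polarizable continuum model of dimethyl sulfoxide that comes to 22.6 kcal/mol. The other treatment ends at a barrier in free energy (low modes after Grimme, 1 M) above the separated molecules at ωB97M-V/def2-TZVP//B3LYP-D3(BJ)/ma-def2-SVP (with p functions on hydrogen) in a conductor-like polarizable continuum model of dimethyl sulfoxide that comes to 23.3 kcal/mol.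

Now the geometries stay put and only the method of the single-point energy changes. The barrier in electronic energy above the separated molecules in a conductor-like polarizable continuum model of dimethyl sulfoxide, always with the saddle point and the minima on both sides as optimised at B3LYP-D3(BJ)/ma-def2-SVP (with p functions on hydrogen), comes to 6.7 kcal/mol at B3LYP-D3(BJ)/ma-def2-SVP (with p functions on hydrogen), 7.7 kcal/mol at B3LYP-D3(BJ)/def2-TZVP, 11.7 kcal/mol at ωB97X-D/def2-TZVP and 11.8 kcal/mol at ωB97M-V/def2-TZVP.

The medium is our final question. Going from the gas phase to a conductor-like polarizable continuum model of dimethyl sulfoxide at B3LYP-D3(BJ)/ma-def2-SVP (with p functions on hydrogen), both on the geometries optimised in a conductor-like polarizable continuum model of dimethyl sulfoxide, in electronic energy, raises the barrier, counted from the separated molecules, by 18.9 kcal/mol. We try a second medium, and going from the gas phase to a conductor-like polarizable continuum model of dichloromethane at B3LYP-D3(BJ)/ma-def2-SVP (with p functions on hydrogen), both on the geometries optimised in a conductor-like polarizable continuum model of dimethyl sulfoxide, in electronic energy, raises the barrier, counted from the separated molecules, by 17.1 kcal/mol. We try a third, and going from the gas phase to a conductor-like polarizable continuum model of water at B3LYP-D3(BJ)/ma-def2-SVP (with p functions on hydrogen), both on the geometries optimised in a conductor-like polarizable continuum model of dimethyl sulfoxide, in electronic energy, raises the barrier, counted from the separated molecules, by 19.0 kcal/mol.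

Where does the step lead? The path shows a reaction energy of -5.9 kcal/mol in electronic energy between the minima at the two ends of the path at B3LYP-D3(BJ)/ma-def2-SVP (with p functions on hydrogen) in a conductor-like polarizable continuum model of dimethyl sulfoxide. It also shows a reaction energy of -7.6 kcal/mol in electronic energy between the minima at the two ends of the path at ωB97M-V/def2-TZVP//B3LYP-D3(BJ)/ma-def2-SVP (with p functions on hydrogen) in a conductor-like polarizable continuum model of dimethyl sulfoxide. The two sides have a reaction energy of -10.9 kcal/mol in electronic energy between the separate, relaxed molecules of the two sides at ωB97M-V/def2-TZVP//B3LYP-D3(BJ)/ma-def2-SVP (with p functions on hydrogen) in a conductor-like polarizable continuum model of dimethyl sulfoxide. As for where the step ends, the blind forecast of -12.0 kcal/mol for the reaction energy in electronic energy between the separate, relaxed molecules of the two sides at ωB97M-V/def2-TZVP//B3LYP-D3(BJ)/ma-def2-SVP (with p functions on hydrogen) in a conductor-like polarizable continuum model of dimethyl sulfoxide was 1.1 kcal/mol too low, which counts as a hit.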